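`C1O[C@H]1[CH2:1][OH:9]`

The bonds that have to be made and broken here are named by four atoms, C1, O9, H1 and H9: `C1O[C@H]1[CH2:1][OH:9]>>[H][H].C1O[C@H]1[CH:1]=[O:9]`. A hydrogen-hydrogen bond forms, a carbon-hydrogen bond breaks, a hydrogen-oxygen bond breaks and a carbon-oxygen single bond becomes a double bond: this step and the other members of its class, steps that start from one molecule, taken from two public data sets and computed anew, share this pattern of bonds. For the class it counts which bonds change and which of them share an atom, nothing else in the molecule; no member has more than 9 non-hydrogen atoms.

What are you looking at? The reactant is a single molecule, an epoxide: a three-membered ring of two carbons and one oxygen. One ring carbon is a methylene, and the other is a stereocentre that bears one hydrogen and a hydroxymethyl side chain. All the reacting atoms sit in that side chain. C1 is its carbon, joined to the stereocentre and to the hydroxyl oxygen O9, and it carries two hydrogens, one of them H1. O9 carries H9. You can see that H1 and H9 start on neighbouring atoms: C1 and O9 are bonded to each other. Where do these two hydrogens go? They leave as one molecule. C1-H1 breaks, O9-H9 breaks, and H9-H1 forms. What do you have at the end? Two molecules: molecular hydrogen and an epoxide carrying an aldehyde group. O9-C1 rises to a double bond, and C1 bears a single hydrogen. And at the saddle point? The reacting atoms C1, H1, H9 and O9 form a ring of four atoms.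

Both barriers are electronic energies in the gas phase, counted from the minimum at the reactant end of the path, on geometries from B3LYP-D3(BJ)/def2-SVP. From B3LYP/def2-SVP to B3LYP-D3(BJ)/def2-SVP this step's barrier goes from 92.6 kcal/mol to 92.3 kcal/mol: by -0.3 kcal/mol. The 106 steps of its class computed alike show -0.5 kcal/mol in the median for that change, eight of ten between -1.0 kcal/mol and -0.3 kcal/mol: this step lies at the upper edge of that span. A small median move, -0.5 kcal/mol: the allowance is what to mind; the barrier at B3LYP-D3(BJ)/def2-SVP of a next step computed alike is estimated by its barrier at B3LYP/def2-SVP with the class's median added, give or take 0.5 kcal/mol: of the steps counted, eight of ten or more bear that out. 0.3 kcal/mol is this step's miss with nothing added, 0.2 kcal/mol its miss with the median added (92.6 kcal/mol gives 92.1 kcal/mol, against 92.3 kcal/mol at B3LYP-D3(BJ)/def2-SVP); the second is within the allowance. This step is one of the 106 steps counted.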